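A: What happens to the atoms in `[H]/N=[C:8](/C)[C:3](=C)/[N:5]=[N:4]/N>>[H]/N=[C:8](/C)[N:4](N)[N:5]=[C:3]=C`, and what does the barrier of this step come to?

B: The bond to be made joins C8 to N4, and the bond to be broken joins C3 to C8. In this step, as in every member of its class, a carbon-nitrogen bond forms, a carbon-carbon bond breaks, a carbon-nitrogen single bond becomes a double bond and a nitrogen-nitrogen double bond becomes a single bond; the members are steps that start from one molecule, all from a public data set and recomputed here. For the class it counts which bonds change and which of them share an atom, nothing else in the molecule; no member has more than 10 non-hydrogen atoms. Now look at the reactant, an open molecule with no ring. C8 carries an imine group, whose nitrogen bears one hydrogen, and a methyl group, and its third neighbour is C3. C3 carries a methylene end through a double bond and is also bonded to N5. N5 is double-bonded to N4, and N4 bears an amino group. Two atoms, C3 and N5, stand between C8 and N4 in this chain. C3-N5 rises to a double bond, and N5-N4 drops to a single bond. At the saddle point the reacting atoms C3, N5, N4 and C8 form a ring of four atoms. In the product, N4 is a branch point that bears C8, N5 and the amino group. C3 now has two double bonds, one to N5 and one to the methylene carbon.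

In this class one molecule passes through the saddle point; its barriers here are measured from the minimum at the reactant end of the path, at B3LYP-D3(BJ)/def2-SVP, gas phase, on that level's own geometries and harmonic frequencies. A barrier with zero-point energy is the electronic barrier plus the change in the energy that vibrations retain at absolute zero. This step's barrier goes from 76.9 kcal/mol in electronic energy to 74.1 kcal/mol with zero-point energy: by -2.8 kcal/mol. Counted over 31 of the class's steps, the correction has a median of -2.1 kcal/mol; the middle four fifths reach from -2.9 kcal/mol to -1.4 kcal/mol; the step told here lies inside that range. For a further step of the class: its electronic barrier less 2.1 kcal/mol, margin 0.8 kcal/mol: enough in at least four of five counted steps. On this step the rule predicts 74.8 kcal/mol, the calculation finds 74.1 kcal/mol, 0.7 kcal/mol away, inside the margin.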